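`N#C[C:10]1=[C:7](C#N)[C@@H:11]2[CH2:1][CH2:8][C@H:6]1[CH:2]=[C:3]2c1cccnc1`

Two bonds concern us on this board, C11-C1 and C6-C8, and here they stand in the step as drawn: `N#C[C:10]1=[C:7](C#N)[C@@H:11]2[CH2:1][CH2:8][C@H:6]1[CH:2]=[C:3]2c1cccnc1>>N#C[c:10]1[c:7](C#N)[cH:11][c:3](-c2cccnc2)[cH:2][cH:6]1.[CH2:1]=[CH2:8]`. Both of them break, and nothing new is drawn between atoms that were apart.

Let us read the left side. C11 and C6 are the bridgeheads of a bicyclic skeleton, and three bridges run between them: C1 with C8, C7 with C10, and C3 with C2. A cyano group is attached to each of C7 and C10, and the pyridine ring is attached to C3. With C11-C1 and C6-C8 broken, C1-C8 rises to a double bond, and those two carbons leave as `C=C`. The six atoms that remain, C11, C7, C10, C6, C2 and C3, make up the new ring of `N#Cc1ccc(-c2cccnc2)cc1C#N`, which keeps both cyano groups and the pyridine ring. The step drawn here, read from left to right, is a retro-Diels-Alder loss of an alkene from a bicyclooctadiene to an arene.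

The saddle point and the minima on both sides were optimised at B3LYP-D3(BJ)/def2-SVP in the gas phase, and every other level here is a single point on those geometries. What does the barrier come to at each level? How far does each value lie from the one at the geometry's own level? And what energy separates the two sides of the step?

What follows is electronic energy at B3LYP-D3(BJ)/def2-SVP in the gas phase wherever nothing else is named, with each barrier counted from the reactant at its lowest located minimum. Our reference line on the board is a barrier in electronic energy above the reactant at its lowest located minimum at B3LYP-D3(BJ)/def2-SVP in the gas phase that comes to 30.9 kcal/mol. The second line carries a barrier in electronic energy above the reactant at its lowest located minimum at B3LYP/6-31G(d)//B3LYP-D3(BJ)/def2-SVP in the gas phase that comes to 32.0 kcal/mol. The third line carries a barrier in electronic energy above the reactant at its lowest located minimum at M06-2X/6-31G(d)//B3LYP-D3(BJ)/def2-SVP in the gas phase that comes to 35.8 kcal/mol. The fourth line shares its functional with the third and carries a barrier in electronic energy above the reactant at its lowest located minimum at M06-2X/6-311+G(d,p)//B3LYP-D3(BJ)/def2-SVP in the gas phase that comes to 34.1 kcal/mol. The fifth line carries a barrier in electronic energy above the reactant at its lowest located minimum at ωB97X-D/def2-TZVP//B3LYP-D3(BJ)/def2-SVP in the gas phase that comes to 37.3 kcal/mol.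

Now we turn to the two sides of the step, keeping the same order of lines. The reference line has a reaction energy of 4.8 kcal/mol in electronic energy between the separate, relaxed molecules of the two sides at B3LYP-D3(BJ)/def2-SVP in the gas phase. The second line has a reaction energy of -2.9 kcal/mol in electronic energy between the separate, relaxed molecules of the two sides at B3LYP/6-31G(d)//B3LYP-D3(BJ)/def2-SVP in the gas phase. The third line has a reaction energy of 9.0 kcal/mol in electronic energy between the separate, relaxed molecules of the two sides at M06-2X/6-31G(d)//B3LYP-D3(BJ)/def2-SVP in the gas phase. The fourth line has a reaction energy of 6.4 kcal/mol in electronic energy between the separate, relaxed molecules of the two sides at M06-2X/6-311+G(d,p)//B3LYP-D3(BJ)/def2-SVP in the gas phase. The fifth line has a reaction energy of 5.8 kcal/mol in electronic energy between the separate, relaxed molecules of the two sides at ωB97X-D/def2-TZVP//B3LYP-D3(BJ)/def2-SVP in the gas phase.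

Now we return to the barriers and set each one against the reference line. For the second line, going from B3LYP-D3(BJ)/def2-SVP to B3LYP/6-31G(d)//B3LYP-D3(BJ)/def2-SVP, in electronic energy in the gas phase, raises the barrier, counted from the reactant at its lowest located minimum, by 1.1 kcal/mol. For the third line, going from B3LYP-D3(BJ)/def2-SVP to M06-2X/6-31G(d)//B3LYP-D3(BJ)/def2-SVP, in electronic energy in the gas phase, raises the barrier, counted from the reactant at its lowest located minimum, by 4.9 kcal/mol. For the fourth line, going from B3LYP-D3(BJ)/def2-SVP to M06-2X/6-311+G(d,p)//B3LYP-D3(BJ)/def2-SVP, in electronic energy in the gas phase, raises the barrier, counted from the reactant at its lowest located minimum, by 3.2 kcal/mol. For the fifth line, going from B3LYP-D3(BJ)/def2-SVP to ωB97X-D/def2-TZVP//B3LYP-D3(BJ)/def2-SVP, in electronic energy in the gas phase, raises the barrier, counted from the reactant at its lowest located minimum, by 6.3 kcal/mol.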